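What could the forecaster see, and what not? I take stock. It saw the two reactants, `[H]/[N:4]=[CH:5]/C` and `C[CH:7](C)[CH2:8][OH:2]`, and the two products, `C[CH:5]([NH2:4])[CH:7](C)C` and `[O:2]=[CH2:8]`. It was told which bonds change. It saw no energy and no length of the calculation.

I read the structures myself. In the reactants H2 is bonded to O2, and C7 is bonded to C8. In the products the former H2 is bonded to N4, and C7 is bonded to C5. So C7-C5 forms and H2-N4 forms. C7-C8 breaks and O2-H2 breaks. C8-O2 rises to a double bond. C5-N4 drops to a single bond. The reacting atoms form a ring of six atoms at the transition state. C7 bears two methyl groups, and C5 bears one.

Now the forecaster's line of thought. The forecaster reasoned that C7 is a saturated alkyl carbon with no pi system or carbonyl group next to it to stabilise it. It reasoned that C7 would have to swap one sigma bond for another, and it expected this swap to be very costly. The forecaster judged C5 to be a weak electrophile, since the imine is unactivated. It thought that the two methyl groups on C7 could stabilise some radical or cationic character as C7-C8 stretches. On balance it expected a very high barrier.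

For the geometry, the forecaster thought the transfer of H2 to the basic nitrogen would be the easy part. It argued that alkoxide character at O2 should push the cleavage of C7-C8. H2 should therefore sit largely on N4 at the transition state, at close to a normal bonded distance. The forecaster pictured the carbon transfer as the hard part, and it expected C7 to hang between C8 and C5 at long distances. From a hydrogen essentially handed over and a carbon exchange roughly in its middle, it judged that the transition state would be late.

The saddle point and the energies are the RGD1 data set's: electronic energies at B3LYP-D3/TZVP in the gas phase, each side as the set optimised it, each molecule on its own. The set assigned the saddle point to this reaction with a trained classifier and reports no path followed from it at a DFT level. Bond orders (Wiberg, IAO basis) and IAO charges are ours, at B3LYP-D3(BJ)/def2-SVP on the set's geometries.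

I begin with the hydrogen. The optimised saddle point has H2-N4 measuring 1.04 Å at the transition state. For this distance, the forecast of 1.10 Å for H2-N4 was 0.06 Å too long, which counts as a hit. The old bond to oxygen comes next, and I find O2-H2 measuring 1.78 Å.

Then the carbon that changes partners. The new bond shows up as C7-C5 measuring 2.58 Å. The forecast of 2.25 Å for C7-C5 was 0.33 Å too short. On the other side of C7 the structure has C7-C8 measuring 2.20 Å.

Lengths alone do not tell me how far each bond has come. I turn to the bond orders. The hydrogen's two bonds: H2-N4 has made 84% of its change in bond order, and O2-H2 has made 88% of its change in bond order. The two bonds of C7 stand apart from these: C7-C8 has made 57% of its change in bond order, and C7-C5 has made 28% of its change in bond order. I set the two forming bonds side by side: the bond order of H2-N4 at the transition state, 0.78, is larger than that of C7-C5, 0.27. Within the carbon pair, at the transition state, C7-C8 is further along than C7-C5. The two bonds that only change their order appear as C8-O2 with a bond order of 1.54 at the transition state and C5-N4 with a bond order of 1.48.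

How far along is the whole picture? Over all four, the four forming and breaking bonds have made 64% of their change in bond order on average. On the look of the saddle point, the blind forecast that the transition state would be late holds: this is a late transition state.

Now the energies. Between the two sides the calculation gives a 0.8 kcal/mol reaction energy. The way back has a reverse barrier of 60.7 kcal/mol above the separate products. In the forward direction I arrive at a 61.5 kcal/mol barrier above the separate reactants. Against that number, the blind forecast of 80.0 kcal/mol for the barrier was 18.5 kcal/mol too high. A second calculation, at the more reliable ωB97M-V/def2-TZVP//B3LYP-D3(BJ)/def2-SVP and with each molecule at its lowest located minimum, gives this step a forward barrier of 69.7 kcal/mol.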